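Start with the groups on and next to the reacting atoms, and read them off this drawing: `Cl[C:9]1=[CH:3]C[CH:8]=[CH:1]1.c1ccc([C:2](c2ccccc2)=[S:5])cc1>>Cl[C:9]1=[CH:1][C@@H:8]2C[C@H:3]1[S:5][C:2]2(c1ccccc1)c1ccccc1`.

As drawn, from left to right, this step is a hetero-Diels-Alder reaction of a diene with a thiocarbonyl compound.

What is the molecule on the left? It is a chlorocyclopentadiene, a five-membered carbon ring with two double bonds, C9-C3 and C8-C1, linked through the single bond C1-C9. A methylene group is the fifth ring member. Which atoms are the ends of the diene? They are C3 and C8: each carries one hydrogen, and each is bonded to that methylene group. The chlorine sits on C9, directly next to C3, whereas C1, next to C8, carries a hydrogen.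

And the partner? It is thiobenzophenone: C2 carries two phenyl rings and is double-bonded to the sulfur S5, which has no further substituent.

What stands on the right? You now have one bridged bicyclic molecule. C8-C2 forms, and C3-S5 forms. Those are the two new bonds, and no bond breaks as drawn. C2-S5 drops to a single bond, C9-C3 drops to a single bond, C8-C1 drops to a single bond, and C1-C9 rises to a double bond. The new six-membered ring runs through C8, C1, C9, C3, S5 and C2, and the methylene group spans C8 and C3 as a one-carbon bridge. What surrounds C2 in the product? Its four neighbours are the two phenyl rings, S5 and C8. C8 and C3 each keep one hydrogen and are drawn with a defined configuration.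

One set of geometries, optimised at B3LYP-D3(BJ)/def2-SVP, serves both levels; a reaction energy is the difference between the separate, relaxed molecules of the two sides; the energies are electronic, in the gas phase.

From B3LYP/def2-SVP to B3LYP-D3(BJ)/def2-SVP this step's reaction energy goes from -6.1 kcal/mol to -20.7 kcal/mol; that is a shift of -14.6 kcal/mol.

Among the 160 steps counted for this class, the median shift is -11.5 kcal/mol and eight of ten fall between -14.2 kcal/mol and -7.9 kcal/mol; among those counted, this step lies under that span.

For a further step of this class, take 11.5 kcal/mol off the value at B3LYP/def2-SVP, and the result estimates that step's reaction energy at B3LYP-D3(BJ)/def2-SVP; 3.6 kcal/mol is the margin, that span's farthest reach from its median; the margin is on the shift between the two levels alone, not on how accurate either level is.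

On this step: -6.1 kcal/mol less 11.5 kcal/mol gives -17.6 kcal/mol; the value computed at B3LYP-D3(BJ)/def2-SVP is -20.7 kcal/mol, 3.1 kcal/mol away, inside the margin; the rule aside, 14.6 kcal/mol separates the value at B3LYP/def2-SVP from the value at B3LYP-D3(BJ)/def2-SVP; since the margin is the span's longer side, a step beyond the end nearer the median can still lie inside it.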